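`O=[C:4]1[O:6][CH2:7][CH:8]=[CH:9][C@H:5]1C(F)F>>O=[C:4]=[O:6].FC(F)/[CH:5]=[CH:9]\[CH:8]=[CH2:7]`

`C[Si](C)(C)C[C@@H:5]1[CH:9]=[CH:8][CH2:7][O:6][C:4]1=O>>C[Si](C)(C)C/[CH:5]=[CH:9]\[CH:8]=[CH2:7].O=[C:4]=[O:6]`

Read from left to right, both reactions drawn here are of one class: each is a retro-hetero-Diels-Alder loss of carbon dioxide from a 3,6-dihydro-2-pyranone to a diene.

The single change between the two structures is the group on C5, an atom that loses a bond in the reaction: a difluoromethyl group in the difluoromethyl member, a (trimethylsilyl)methyl group in the (trimethylsilyl)methyl member. The difluoromethyl group is one carbon bearing two fluorines and a hydrogen; in the (trimethylsilyl)methyl group, a methylene carbon links C5 to a silicon that carries three methyl groups. Each reactant is a six-membered ring of C4, O6, C7, C8, C9 and C5. C4 is the carbonyl carbon, O6 the ring oxygen and C7 a methylene carbon, C8 and C9 share the ring double bond, and C5 is a stereocentre with one hydrogen. In both reactions C5-C4 and C7-O6 break, and the ring opens into two molecules. C5-C9, C8-C7 and O6-C4 each rise to a double bond, and C9-C8 drops to a single bond. The products of each member are carbon dioxide, built from C4, O6 and the carbonyl oxygen, and an open-chain diene running from the methylene end at C7 through C8 and C9 to C5, which keeps the group.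

At 1.0 kcal/mol or less a gap counts as too close to call; every barrier below is computed at B3LYP-D3(BJ)/def2-SVP in the gas phase; a barrier means, for both members, the height above the reactant at its lowest located minimum; both kinds of energy are computed on one set of geometries, optimised at B3LYP-D3(BJ)/def2-SVP, with the harmonic frequencies from there; 298.15 K and 1 atm, ideal gas, are the conditions of the free energies.

The barriers in electronic energy are 47.8 kcal/mol for the difluoromethyl member and 44.3 kcal/mol for the (trimethylsilyl)methyl member: the (trimethylsilyl)methyl member has the lower barrier, by 3.5 kcal/mol.

In free energy the calculation gives 45.6 kcal/mol for the difluoromethyl member and 41.5 kcal/mol for the (trimethylsilyl)methyl member: the (trimethylsilyl)methyl member has the lower barrier, by 4.1 kcal/mol.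

From electronic energy to free energy the difluoromethyl member's barrier moves by -2.2 kcal/mol and the (trimethylsilyl)methyl member's by -2.8 kcal/mol; the gap, the (trimethylsilyl)methyl member's barrier less the difluoromethyl member's, goes from -3.5 kcal/mol to -4.1 kcal/mol: a move of 0.6 kcal/mol.

For the 387 pairs counted in this class, which 306 reactions make up, 2.1 kcal/mol is the median size of a barrier's move and 0.5 kcal/mol that of a gap's; eight of ten gaps move by 1.1 kcal/mol or less; 267 of the pairs have a gap that is called in electronic energy: in free energy the order is kept in 242 of these, turned round in 1 and too close to call in 24; the count takes in this pair too.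

If a further pair of this class is in question, carry the gap over from electronic energy to free energy unchanged and allow 1.1 kcal/mol, which covers eight cases of ten; a barrier by itself moves by 2.1 kcal/mol in the median, at least twice as far as a gap (0.5 kcal/mol); how true the harmonic treatment is lies outside these numbers.

This pair's gap moves by 0.6 kcal/mol, within the allowance of 1.1 kcal/mol; the order of the two holds, with the (trimethylsilyl)methyl member the lower in electronic energy as in free energy.

How often such an estimate holds was counted on some computed cases of the class; for further cases it may hold less often.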